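`CC(C)(C)O[C:4]1=[CH:6][CH2:2][N:5]=[N:7][C@@H:1]1C`

The bonds that have to be made and broken can be read from C1, C2, C4, C6, N5 and N7 in this reaction: `CC(C)(C)O[C:4]1=[CH:6][CH2:2][N:5]=[N:7][C@@H:1]1C>>CC(C)(C)O/[C:4](=[CH:1]/C)[CH:6]=[CH2:2].[N:7]#[N:5]`.

The step drawn here, read from left to right, is a retro-Diels-Alder loss of dinitrogen from a 3,6-dihydropyridazine to a diene.

Which bonds break? C1-N7 breaks, and C2-N5 breaks. These are the two single bonds that hold the pair of nitrogen atoms in the ring. No two atoms that stand apart in the reactant become bonded to each other, so every other change is a change of bond order between atoms that are already neighbours.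

What does the ring hold as drawn? It is a six-membered ring, and the path around it runs C1, C4, C6, C2, N5, N7 and back to C1. It has two double bonds, C4-C6 and N5-N7.

What sits at the reacting atoms? C1 is a stereocentre and bears a hydrogen and a methyl group. C4 bears the tert-butoxy group through its oxygen and has no hydrogen. C6 bears one hydrogen, and C2 is a methylene carbon with two. N5 and N7 bear no substituent.

What is new on the product side? The ring is gone, and there are two molecules. N5-N7 rises to a triple bond in free dinitrogen. In the open-chain diene, C1-C4 rises to a double bond, C6-C2 rises to a double bond, and C4-C6 drops to a single bond. C2 is now a terminal methylene end. As drawn, the methyl group on C1 and the oxygen on C4 lie on opposite sides of C1-C4.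

On geometries from B3LYP-D3(BJ)/def2-SVP throughout: electronic energies in the gas phase, with barriers from the reactant at its lowest located minimum.

The barrier of this step: 15.8 kcal/mol at M06-2X/def2-TZVP; 17.0 kcal/mol at ωB97M-V/def2-TZVP; the move, +1.2 kcal/mol.

Among the 326 steps of its class computed alike the median move is +1.1 kcal/mol; between +0.9 kcal/mol and +1.5 kcal/mol lie eight of ten: this step lies inside that span.

For a next step of this class computed alike: add the class's median to the barrier at M06-2X/def2-TZVP and allow for 0.4 kcal/mol: so near the sum came to the barrier at ωB97M-V/def2-TZVP in eight of ten or more of these steps.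

For this step the sum is 16.9 kcal/mol and the barrier at ωB97M-V/def2-TZVP 17.0 kcal/mol: 0.1 kcal/mol apart, within the allowance.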